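`CC(C)(C)[C:3]1=[CH:2][CH2:6][CH:5]=[CH:10][CH2:11]1`

Which bonds change in this step, and how high is its barrier? A tert-butyl group sits on C3, a ring carbon that carries no hydrogen and is bonded to C11, while C6 and C11, the two ring methylene carbons, bear hydrogen and nothing else as substituents. The step as drawn is `CC(C)(C)[C:3]1=[CH:2][CH2:6][CH:5]=[CH:10][CH2:11]1>>CC(C)(C)[c:3]1[cH:2][cH:6][cH:5][cH:10][cH:11]1.[H][H]`. As drawn, from left to right, this step is a loss of dihydrogen from a cyclohexa-1,4-diene to an arene.

The reactant, `CC(C)(C)[C:3]1=[CH:2][CH2:6][CH:5]=[CH:10][CH2:11]1`, is a six-membered carbon ring with one tert-butyl substituent. Going round the ring, the atoms run C3, C2, C6, C5, C10, C11 and back to C3. The two drawn double bonds are C2-C3 and C10-C5. C6 is joined to C2 and C5, C11 is joined to C3 and C10, and the two methylene carbons stand opposite each other in the ring. Each of them carries two hydrogens: H6 is the one that leaves C6 and H11 the one that leaves C11. C2, C5 and C10 each bear one hydrogen.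

Two bonds break, H6-C6 and C11-H11, and one forms, H6-H11, which gives dihydrogen as the second product. C6-C2, C6-C5, C3-C11 and C11-C10, all single as drawn in the reactant, gain double-bond character, and C2-C3 and C10-C5 lose theirs. The new ring is the benzene ring of tert-butylbenzene, `CC(C)(C)[c:3]1[cH:2][cH:6][cH:5][cH:10][cH:11]1`, where C6 and C11 each bear one hydrogen and C3 keeps the tert-butyl group.

Electronic energies in the gas phase, barriers from the reactant at its lowest located minimum; both levels on geometries from B3LYP-D3(BJ)/def2-SVP. At B3LYP/def2-SVP this step's barrier is 47.3 kcal/mol, at B3LYP-D3(BJ)/def2-SVP 45.0 kcal/mol: a move by -2.3 kcal/mol. The class's own record, 73 steps computed alike: a median move of -2.3 kcal/mol, eight of ten from -2.5 kcal/mol to -1.8 kcal/mol: this step lies inside that span. What to allow for on a next step of this class computed alike: 0.5 kcal/mol around the barrier at B3LYP/def2-SVP with the class's median added, as in eight of ten or more of these steps. Held against this step: the sum, 45.0 kcal/mol, lies 0.0 kcal/mol from the barrier at B3LYP-D3(BJ)/def2-SVP, 45.0 kcal/mol: inside the allowance.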